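Look at what sits on the reacting atoms before you do anything else. In `CC(C)[C:1]#[N+:7][O-:8]` the chain C1, N7, O8 is the reacting part: C1 carries an isopropyl group, N7 bears the formal positive charge and O8 the formal negative one. In `Cl[C:3]#[CH:4]` the triple bond runs between C3 and C4, with a chlorine on C3 and a hydrogen on C4. So the two ends of the triple bond differ, and the two ends of the chain differ too. What can you do with that?

Each end of the chain has to find one carbon of the triple bond, and there are two ways to pair them. On the substituted carbon at carbon path, C1 meets the chlorine-bearing C3 and O8 meets C4: `CC(C)[C:1]#[N+:7][O-:8].Cl[C:3]#[CH:4]>>CC(C)[c:1]1[n:7][o:8][cH:4][c:3]1Cl`. C1-C3 forms, O8-C4 forms, and the five-membered ring of `CC(C)[c:1]1[n:7][o:8][cH:4][c:3]1Cl` closes, with the chlorine on the ring carbon next to C1. On the substituted carbon at oxygen path, the pairing is crossed: `CC(C)[C:1]#[N+:7][O-:8].Cl[C:3]#[CH:4]>>CC(C)[c:1]1[n:7][o:8][c:3](Cl)[cH:4]1`. Here C1-C4 forms and O8-C3 forms, and `CC(C)[c:1]1[cH:4][c:3](Cl)[o:8][n:7]1` has the chlorine on the ring carbon next to O8.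

Which pairing should have the lower barrier? From the structures alone, a reader would look at the chlorine. The forecaster reasoned that C3 beside C1 would bring the chlorine up against the branched isopropyl group. It argued that the chlorine would pull electron density out of C3 and that O8 would be its natural partner. It reasoned that the bare C4 would be the better carbon to bond to C1. The forecaster judged that both effects would point the same way, and it expected that the substituted carbon at oxygen path would have the lower barrier.

Here the level is ωB97M-V/def2-TZVP//B3LYP-D3(BJ)/def2-SVP in the gas phase, energies are told in electronic energy and a barrier is measured from the separated molecules, save where something else is named. The blind forecast that the substituted carbon at oxygen path would have the lower barrier does not hold: the barrier in electronic energy above the separated molecules at ωB97M-V/def2-TZVP//B3LYP-D3(BJ)/def2-SVP in the gas phase on the substituted carbon at carbon path, 15.0 kcal/mol, and that on the substituted carbon at oxygen path, 15.3 kcal/mol, are about the same.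

How do those two saddle points look? Take the substituted carbon at carbon path and its two forming bonds. The optimised structure has lengths of 2.25 Å for C1-C3 and 2.31 Å for O8-C4 at the transition state of the substituted carbon at carbon path. Now cross to the other pairing, where the partners of C1 and O8 are swapped. There the calculation finds lengths of 2.22 Å for C1-C4 and 2.40 Å for O8-C3 at the transition state of the substituted carbon at oxygen path. Keep these four distances in view: each one joins two atoms of the ring of five that the reacting atoms form at the transition state.

How far apart do the two paths come out in energy? The barrier in electronic energy above the separated molecules at ωB97M-V/def2-TZVP//B3LYP-D3(BJ)/def2-SVP in the gas phase of the substituted carbon at oxygen path and that of the substituted carbon at carbon path lie 0.3 kcal/mol apart, which counts as about the same. Is there a winner to name? The substituted carbon at carbon path and the substituted carbon at oxygen path lie too close to name a winner.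

Then what can you say about the two transition states themselves? You need the terms for it. Bond orders are Wiberg bond orders in the IAO basis and charges are IAO charges, at B3LYP-D3(BJ)/def2-SVP. Where on the path do they stand? The transition state is early in both paths. And the balance of the two new bonds? C1-C3 and O8-C4 are about equally far along at the transition state of the substituted carbon at carbon path.

Next look at the two carbons of the triple bond, the atoms that carry the chlorine and the hydrogen. You find -0.14 e on C3 at the transition state of the substituted carbon at carbon path and -0.19 e on C4. The crossed pairing has -0.27 e on C4 at the transition state of the substituted carbon at oxygen path and -0.08 e on C3. What about the two ends of the chain? The two paths are about the same in the charge on C1 and the charge on O8, all at the transition state.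

Now leave the saddle points and go to the end of each path, the two finished rings. The reaction energy in electronic energy between the separate, relaxed molecules of the two sides at ωB97M-V/def2-TZVP//B3LYP-D3(BJ)/def2-SVP in the gas phase on the substituted carbon at carbon path, -87.4 kcal/mol, is higher than that on the substituted carbon at oxygen path, -88.7 kcal/mol.

One more look at the two barriers closes the case. The barrier in electronic energy above the separated molecules at B3LYP-D3(BJ)/def2-SVP in the gas phase on the substituted carbon at carbon path, 10.1 kcal/mol, is lower than that on the substituted carbon at oxygen path, 11.2 kcal/mol.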